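The forecaster had the drawn structures, the list of bonds that change, the level and the medium in front of it, and it had no computed energy or length. The step as drawn is `CC(C)(C)O[C@@](Oc1ccccc1)([N@H+:2]1C[C@@H](CN)C[C@@H]1C(=O)Nc1cnc2ccc(C(C)(C)C)cc2c1)[O-:7].[O:4]=[c:6]1cccc[nH:8]1>>c1ccc(O[C@](OC(C)(C)C)([N:2]2C[C@@H](CN)C[C@@H]2C(=O)Nc2cc3c(nc2)ccc(c3)C(C)(C)C)[OH:7])cc1.[OH:4][c:6]1[n:8]cccc1`. The change drawn is a proton relay via 2-pyridone which converts a zwitterionic tetrahedral adduct into the neutral one.

On the left, one carbon carries a tert-butoxy group, a phenoxy group, the negatively charged O7 and the positively charged ring nitrogen N2, which bears H2. The second molecule, the pyridone, holds H8 on N8 and has O4 as a carbonyl oxygen on C6. Across the arrow, O7-H8 and H2-O4 form, and N2-H2 and N8-H8 break.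

The forecaster reasoned that charges separated only by one carbon would make the substrate a high-energy species in the gas phase. It reasoned that the alkoxide was very basic and that the ammonium proton was strongly acidic because its nitrogen sat on a carbon bearing three oxygens. Neutralising both charges should then be strongly downhill even after paying for the hydroxypyridine tautomer, which the forecaster mistook for the less favoured one; in the gas phase it is slightly more stable than the pyridone. The forecaster concluded that the barrier of so exothermic a step should be the price of slight reorganisation of the ring and of the contacts between the partners. The alkoxide should pull H8 first as the strongest base present. The transition state would then mainly involve H2 moving from N2 to O4. Since the step should be exothermic, the forecaster expected this transfer to be somewhat early. H2 would then stay closer to N2 than to O4, with both distances stretched from their normal values.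

Gas-phase electronic energy is meant, measured from the minimum on the reactant side; in that minimum the molecules form a single complex. The neural network potential OrbMol v2 yielded coordinates and energies.

For the energy of the whole step, the calculation arrives at a reaction energy that comes to 2.5 kcal/mol from the first minimum to the last, where the products lie together as one complex. The guess of a strongly downhill step did not hold between these minima at this level. Reaching the saddle point costs a 7.4 kcal/mol barrier. The blind forecast of 3.5 kcal/mol for the barrier was 3.9 kcal/mol too low. The barrier is counted from one conformer and arrangement of the partners, and a lower one is not ruled out.

Now the geometry, beginning with the proton H8. In the reactant the computation returns N8-H8 at 1.03 Å at the reactant end of the path, and the saddle point shows N8-H8 of length 1.17 Å at the saddle. On the side of the receiving oxygen, the saddle point has O7-H8 at 1.35 Å at the transition state, and the product has O7-H8 at 1.01 Å in the path's last minimum.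

Bond orders are Wiberg values, by GFN2-xTB. The two bonds to H8 appear at the saddle point as N8-H8 with a bond order of 0.57 at the transition state and O7-H8 with a bond order of 0.31. Around the proton H2, the same structure has N2-H2 with a bond order of 0.15 and H2-O4 with a bond order of 0.70. The guess that H8 would move first did not hold, as the transfer of H2 is further along.

The lengths around H2 are the remaining question. The optimised reactant has N2-H2 of length 1.05 Å at the reactant end, and the saddle point shows N2-H2 at 1.62 Å in the transition state. The forecast of 1.20 Å for N2-H2 came out 0.42 Å too short.

On the oxygen side of that proton, the product has H2-O4 at 0.99 Å in the path's last minimum, and the saddle point has H2-O4 of length 1.03 Å at the saddle. The forecast of 1.35 Å for H2-O4 was 0.32 Å too long. The potential approximates ωB97M-V with def2-TZVPD. The energy of the saddle point was lowered by three tenths of a kcal/mol, to match DFT on steps of this kind. Zero-point energy is missing from the electronic energies, while a hydrogen moves in this step. Not drawn is a hydrogen bond at the start, from a hydrogen on nitrogen of the substrate to O7.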